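`C[BH-:1](C)[O+:9]=[C:2](C)c1ccc(Cl)cc1`

Notes to self, starting from the drawing. Boron, B1, carries two methyl groups and a hydrogen, H1, and it is bonded to the carbonyl oxygen, O9. The carbonyl carbon, C2, carries a methyl group and a para-chlorophenyl ring, and it is doubly bonded to O9. The drawing puts a formal minus on B1 and a formal plus on O9. The whole step, with labels: `C[BH-:1](C)[O+:9]=[C:2](C)c1ccc(Cl)cc1>>C[B:1](C)[O:9][C@H:2](C)c1ccc(Cl)cc1`.

As drawn, from left to right, this step is a hydride shift from boron to carbon in the Lewis adduct of a borane and a carbonyl compound.

Left of the arrow stands one species, and right of it stands one species as well. The borane part is dimethylborane, the carbonyl part is a ketone, and B1 and O9 are joined in the adduct from the start. Four atoms carry the whole change: B1, H1, C2 and O9. The B1-H1 bond breaks. The H1-C2 bond forms. C2-O9 drops to a single bond. B1-O9 is drawn as a single bond on both sides of the arrow. The chlorine, the benzene ring and the three methyl groups keep their bonds as drawn, and each stays on the atom that held it. The formal charges are gone on the right: B1 and O9 are both drawn neutral. What is new in the product is the hydrogen on carbon. C2 now bears four different groups, the former H1, the methyl group, the ring and O9, and it is drawn as a stereocentre with a defined configuration. B1 now bears three groups, the two methyl groups and O9, and O9 links boron to carbon through two single bonds.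

Geometries from B3LYP-D3(BJ)/def2-SVP; on them electronic energies in the gas phase, barriers from the reactant at its lowest located minimum.

-0.3 kcal/mol: by so much this step's barrier moves from B3LYP-D3(BJ)/def2-SVP, 13.0 kcal/mol, to B3LYP-D3(BJ)/def2-TZVP, 12.7 kcal/mol.

In its class, 120 steps computed alike, the same change comes to -0.8 kcal/mol in the median and to between -1.4 kcal/mol and -0.3 kcal/mol in eight of ten: this step lies at the upper edge of that span.

A next step of this class computed alike: its barrier at B3LYP-D3(BJ)/def2-SVP plus the class's median, give or take 0.6 kcal/mol, is what to expect at B3LYP-D3(BJ)/def2-TZVP: it held in eight of ten or more of these steps.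

For this step the sum is 12.2 kcal/mol and the barrier at B3LYP-D3(BJ)/def2-TZVP 12.7 kcal/mol: 0.5 kcal/mol apart, within the allowance; with nothing added the two barriers lie 0.3 kcal/mol apart; this step is itself among the 120 steps counted.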